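As a synthetic chemist I start with the drawing and with what hangs on each reacting atom. In `COC(=O)[CH:4]=[N+:2]=[N-:1]`, C4 carries a hydrogen and the methyl ester group, and it is double-bonded to N2. N2 is in turn double-bonded to the end nitrogen N1. As drawn, N2 has a formal plus charge and N1 a formal minus charge. In `[CH:8]#[C:3]OCC`, the two carbons of the triple bond differ. C3 carries the ethoxy group through its oxygen, and C8 carries a hydrogen and nothing else. So the carbonyl carbon of the ester group stands next to C4, and the ethoxy oxygen stands next to C3.

The step as drawn, with the labels on the reacting atoms, is `COC(=O)[CH:4]=[N+:2]=[N-:1].CCO[C:3]#[CH:8]>>CCO[C:3]1=[CH:8][C@@H:4](C(=O)OC)[N:2]=[N:1]1`.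

The step drawn here, read from left to right, is a 1,3-dipolar cycloaddition of a diazo compound to an alkyne.

Two bonds form, C4-C8 and N1-C3, and they join the two molecules at both ends. The new ring has five atoms: C3, C8, C4, N2 and N1. C4-N2 drops to a single bond, and C8-C3 drops to a double bond. The ester group stays on C4, and the ethoxy group stays on C3, which is now joined to N1. C8 keeps its hydrogen. C4 ends up with four single bonds, one each to its hydrogen, the ester carbon, C8 and N2.

Two conventions come in front of the path. The setting, unless another is named: electronic energy, B3LYP-D3(BJ)/def2-SVP, the gas phase, with a barrier measured from the complex of the two partners. Charges are IAO charges and bond orders are Wiberg bond orders in the IAO basis.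

Now the path, taken from the reactant end. Where does the transition state lie? 28% of the stretch of the path in which the bonds change lies before the transition state. Look at C4-C8 and N1-C3 at that spot: once 28% of the stretch of the path in which the bonds change lies behind, the electronic energy at B3LYP-D3(BJ)/def2-SVP in the gas phase has come to 22.9 kcal/mol above the complex of the two partners; C4-C8 measures 2.21 Å (bond order 0.31), N1-C3 measures 2.38 Å (0.24).

How high is the barrier? The calculation finds a barrier that comes to 22.9 kcal/mol in electronic energy above the complex of the two partners at B3LYP-D3(BJ)/def2-SVP in the gas phase. Beside it stands a barrier that comes to 25.3 kcal/mol in electronic energy above the complex of the two partners at ωB97M-V/def2-TZVP//B3LYP-D3(BJ)/def2-SVP in the gas phase.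

Does the transition state stand early or late? At the transition state the two forming bonds stand, on average, at 26% of their change in bond order; under 40% counts as early and over 60% as late, so it is early; the per cent of the stretch measures something else, the place on the way.

The path has a single stage.

Then look again at C4-C8 and N1-C3: once 96% of the stretch of the path in which the bonds change lies behind, the electronic energy at B3LYP-D3(BJ)/def2-SVP in the gas phase has come to 39.3 kcal/mol below the complex of the two partners; C4-C8 measures 1.52 Å (bond order 1.00), N1-C3 measures 1.58 Å (0.95).

The point at 96% of that stretch is not the path's end: its energy stands 7.9 kcal/mol above the minimum at the product end of the path. The whole step carries a reaction energy of -47.2 kcal/mol in electronic energy between the minima at the two ends of the path at B3LYP-D3(BJ)/def2-SVP in the gas phase.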